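`CC[C:4](C)=[N+:3]=[N-:2].C1CC1[C:1]#[CH:5]`

Let us start with the bonds. Two new bonds have to be made: C4-C1 forms, and N2-C5 forms. Where do these atoms sit? Look at the diazo compound `CC[C:4](C)=[N+:3]=[N-:2]`. C4 carries an ethyl and a methyl group and is drawn with a double bond to N3, which bears the positive formal charge; N2, at the end of the chain, bears the negative one. The alkyne is `C1CC1[C:1]#[CH:5]`. C1 holds the cyclopropyl group, and C5 is the end that holds the hydrogen.

What else has to change as drawn? C4-N3 drops to a single bond, and the triple bond C1-C5 drops to a double bond. You can read the outcome in `CC[C@:4]1(C)[N:3]=[N:2][CH:5]=[C:1]1C1CC1`: C4 now has four single bonds, and the cyclopropyl group stands on the ring carbon next to it. At the saddle point the reacting atoms form a ring of five atoms.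

Now you need an energy, and an energy needs a convention. Here it is: barriers are counted from the separated molecules; unless something else is named they are given in electronic energy, in the gas phase, at B3LYP-D3(BJ)/def2-SVP. That is also the level at which the saddle point and the minima on both sides were optimised; every other level is a single point on those structures.

How high is the barrier at each level? Does the number you quote depend on the level you name with it, and by how much? Take the levels by name, one after another. The geometry's own level yields a barrier in electronic energy above the separated molecules at B3LYP-D3(BJ)/def2-SVP in the gas phase that comes to 10.8 kcal/mol. Next, the calculation finds a barrier in electronic energy above the separated molecules at B3LYP/def2-SVP//B3LYP-D3(BJ)/def2-SVP in the gas phase that comes to 18.9 kcal/mol. The third level returns a barrier in electronic energy above the separated molecules at M06-2X/6-31G(d)//B3LYP-D3(BJ)/def2-SVP in the gas phase that comes to 12.6 kcal/mol.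

And what does the step release? In the same order, you get a -57.3 kcal/mol reaction energy in electronic energy between the separate, relaxed molecules of the two sides at B3LYP-D3(BJ)/def2-SVP in the gas phase. Then comes a -48.2 kcal/mol reaction energy in electronic energy between the separate, relaxed molecules of the two sides at B3LYP/def2-SVP//B3LYP-D3(BJ)/def2-SVP in the gas phase. The third entry is a -63.0 kcal/mol reaction energy in electronic energy between the separate, relaxed molecules of the two sides at M06-2X/6-31G(d)//B3LYP-D3(BJ)/def2-SVP in the gas phase.

Now the shifts of the barrier. Set against B3LYP-D3(BJ)/def2-SVP, B3LYP/def2-SVP//B3LYP-D3(BJ)/def2-SVP raises the barrier, counted from the separated molecules, by 8.1 kcal/mol, both in electronic energy in the gas phase. Set against B3LYP-D3(BJ)/def2-SVP, M06-2X/6-31G(d)//B3LYP-D3(BJ)/def2-SVP raises the barrier, counted from the separated molecules, by 1.8 kcal/mol, both in electronic energy in the gas phase.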